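How does this nitrogen chain join the alkyne, and how high is the barrier for that step?

Let us begin with the groups on the reacting atoms. In `CC(=O)[N-:1]/[N+:2](C)=[N:4]/C` an acetyl group sits on N1, a methyl group on N2, the middle atom of the chain, and another methyl group on N4. N1 carries the formal negative charge and N2 the formal positive charge; N2 is joined to N4 by a double bond and to N1 by a single bond. In `c1ccc([C:5]#[CH:7])nc1` a pyridine ring stands on C5, bound through the ring carbon next to the ring nitrogen, and C7, at the open end of the triple bond, carries one hydrogen. So each end of the nitrogen chain, N1 and N4, has a carbon of the triple bond to meet.

The reaction as drawn is `CC(=O)[N-:1]/[N+:2](C)=[N:4]/C.c1ccc([C:5]#[CH:7])nc1>>CC(=O)[N:1]1[N:2](C)[N:4](C)[C:5](c2ccccn2)=[CH:7]1`. Read the product atom by atom. N4, still with its methyl group, now holds C5, which keeps the pyridine ring. N1, still with its acetyl group, now holds C7, which keeps its hydrogen. N2 stands between N1 and N4 and keeps its methyl group, so the chain of three nitrogens stays whole. The product is a five-membered ring with the sequence N1, N2, N4, C5, C7, closed back to N1. Two bonds form, N4-C5 and N1-C7. N4-N2 drops to a single bond, and C5-C7, a triple bond on the left of the arrow, is a double bond on the right. The product as drawn carries no formal charges. At the saddle point the reacting atoms form a ring of five atoms.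

Each number in a solvent rests on single points at the gas-phase geometries, in electronic energy at B3LYP-D3(BJ)/def2-SVP, and is set against the gas phase; the barrier is counted from the complex of the two partners; up to 0.5 kcal/mol counts as about the same. The calculation gives this step a barrier of 13.2 kcal/mol in the gas phase. For acetonitrile, the conductor-like model raises the barrier by 1.4 kcal/mol; SMD raises it by 0.7 kcal/mol. For toluene, the conductor-like model raises the barrier by 0.8 kcal/mol; SMD raises it by 0.3 kcal/mol: the second counts as about the same as in the gas phase. Acetonitrile leaves the barrier 0.6 kcal/mol above where toluene leaves it, both in the conductor-like model. By charge is meant the IAO charge. The labelled atoms are the chain nitrogens N1, N2 and N4 and the alkyne carbons C5 and C7, and at them N4-C5 and N1-C7 form, N4-N2 drops to a single bond, C5-C7 goes from a triple to a double bond as drawn, and N2-N1 stands single in both drawings. At the transition state the labelled atoms bear 0.24 e less charge, signs aside, than at the reactant end of the path. In every 100 steps computed alike whose labelled atoms bear over 0.10 e less charge, signs aside, at the transition state, acetonitrile in the conductor-like model lowers the barrier in 30, raises it in 35 and leaves it about the same in 35: this step belongs to the 35 with the higher barrier; in SMD acetonitrile raises this step's barrier.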